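Start at the reactant end of the path, before any bond has started to change: `[OH+]=C([CH:4]=[CH2:6])/[CH:1]=[CH:9]/c1ccc(C(F)(F)F)cc1>>OC1=[CH:1][C@H:9](c2ccc(C(F)(F)F)cc2)[CH2:6][CH+:4]1`. The step drawn here, read from left to right, is a Nazarov cyclisation.

Note to self: read the left side slowly. The reactant is an open-chain cation, a ketone protonated on oxygen, so the formal positive charge is drawn on that oxygen, which carries one hydrogen. The carbonyl carbon has no label, so I'll call it the hub. Two alkene arms hang from the hub. In the vinyl arm, C4 is bonded to the hub and carries one hydrogen, and C6 is the methylene end, with two hydrogens and no other group. In the other arm, C1 is bonded to the hub and carries one hydrogen, and C9 carries one hydrogen and an aryl ring. That ring is a benzene ring with a trifluoromethyl group para to the point where it joins C9.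

Walking along the chain gives C6, C4, the hub, C1, C9: five carbons, with C6 and C9 at the two ends. The atoms that have to meet are therefore the two ends of the chain, a bare methylene end and a carbon holding the aryl ring.

Now the right side. The product is a ring of five carbons, closed by one new bond. C6-C9 forms, and it is the one bond that forms; nothing on the drawn skeleton breaks. C6-C4 drops to a single bond, and C1-C9 drops to a single bond as well.

Going round the product ring, C6 is now a ring methylene, bonded to C4 and C9. C9 is a stereocentre holding one hydrogen and the same aryl ring, with its trifluoromethyl group untouched. C1 keeps its one hydrogen and is drawn with a double bond to the hub. The hub holds its oxygen as a hydroxyl group. The formal positive charge is now drawn on C4, which keeps its one hydrogen and stands between the hub and C6. So of the two carbons joined by the new bond, C9 bears the aryl ring and C6 bears hydrogens alone.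

At B3LYP-D3(BJ)/def2-SVP in the gas phase: electronic energies, counted from the minimum at the reactant end of the path; a bond's progress is the share made of its change in Wiberg bond order between the path's two ends. The barrier comes to 24.1 kcal/mol, the reaction energy to +13.1 kcal/mol. The saddle point in numbers: C6-C9 1.98 Å (bond order 0.51). The 34 steps of its class, computed alike, have a median of 45% for how far the forming bond has come at the saddle point, and eight of ten lie between 36% and 51%; here it is 51%: this step lies at the upper edge of that span. Of these steps the half with a reaction energy of -2.8 kcal/mol or under has its saddle points at a median of 38%, the other half at 48%: in this class the bonds have come less far at the saddle points of the steps with the lower reaction energies; this step is of the half with the higher reaction energies. Beside two other classes computed alike, from the most downhill on, each with its median reaction energy and the median of how far the bonds have come at its saddle points: a 1,3-dipolar cycloaddition of a nitrile ylide to an alkene, 166 steps: -61.9 kcal/mol, 23%; a transfer of two hydrogens from formic acid to an imine, drawn as one step, 37 steps: -17.3 kcal/mol, 50%; this step's class, 34 steps: -2.8 kcal/mol, 45%. At the more reliable ωB97M-V/def2-TZVP the median reaction energy for the 1,3-dipolar cycloaddition of a nitrile ylide to an alkene would be about -70 kcal/mol in place of -61.9 kcal/mol.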